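Which bonds change, and between which atoms, in the step `CC[C:6]#[N+:9][N-:2]C.N#C/[CH:1]=[CH:7]/C#N>>CC[C:6]1=[N:9][N:2](C)[C@H:7](C#N)[C@H:1]1C#N`, and how high is its barrier?

In the left-hand molecule an ethyl group sits on C6 and a methyl group on N2, while N9, between them, carries no group of its own. C6 is joined to N9 by a triple bond and N9 to N2 by a single bond, with a formal plus charge on N9 and a formal minus charge on N2. In the other molecule C1 and C7 are joined by a double bond. Each of these two carbons carries one hydrogen and one cyano group, and the two cyano groups stand trans across the double bond.

As drawn, from left to right, this step is a 1,3-dipolar cycloaddition of a nitrile imine to an alkene.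

The atoms that take up new partners are C6 and N2 on one side, C1 and C7 on the other. Two bonds form: C6-C1 joins the carbon bearing the ethyl group to one alkene carbon, and N2-C7 joins the nitrogen bearing the methyl group to the other alkene carbon. C6-N9 drops to a double bond, and C1-C7 drops to a single bond. The ethyl, methyl and cyano groups all stay on the atoms that carried them.

The product holds a new ring through C6, N9, N2, C7 and C1, and both formal charges are gone. N2 now bears three single bonds, and C1 and C7 are drawn as stereocentres, each with a hydrogen, a cyano group and two ring neighbours.

Gas phase, electronic energies, barriers from the complex of the two partners; the geometries come from B3LYP-D3(BJ)/def2-SVP. At M06-2X/def2-TZVP the saddle point lies 2.8 kcal/mol below the separated molecules and above the complex to which they first bind, 7.1 kcal/mol below them: the barriers here count from that complex. -0.7 kcal/mol: by so much this step's barrier moves from M06-2X/def2-TZVP, 4.3 kcal/mol, to ωB97M-V/def2-TZVP, 3.6 kcal/mol. For that change the class's median is -1.0 kcal/mol over 285 steps computed alike; eight of ten lie between -1.4 kcal/mol and -0.5 kcal/mol; this step lies inside that span. Add the class's median to a barrier at M06-2X/def2-TZVP: in eight of ten or more of these steps the sum lay within 0.5 kcal/mol of the barrier at ωB97M-V/def2-TZVP; on a next step of the class allow for as much. For this step too the sum came within the allowance: 3.3 kcal/mol, 0.3 kcal/mol from its barrier at ωB97M-V/def2-TZVP; with nothing added the two barriers lie 0.7 kcal/mol apart; this step is itself among the 285 steps counted.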